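`[CH:2]#[N+:8][S-:4].COC(=O)[C:7](C1CC1)=[O:6]`

Notes on this step, for later use. Two bonds have to be made: C2-O6 and S4-C7. None has to be broken outright, but O6-C7 drops to a single bond, and C2-N8 is drawn triple on the left and double on the right. The reaction as drawn: `[CH:2]#[N+:8][S-:4].COC(=O)[C:7](C1CC1)=[O:6]>>COC(=O)[C@:7]1(C2CC2)[S:4][N:8]=[CH:2][O:6]1`. The step drawn here, read from left to right, is a 1,3-dipolar cycloaddition of a nitrile sulfide to a carbonyl group.

Now the partners, atom by atom. In `[CH:2]#[N+:8][S-:4]` the chain runs C2, N8, S4: C2 carries the one hydrogen, N8 has the positive formal charge and S4 the negative one. In `COC(=O)[C:7](=[O:6])C1CC1` the reacting carbonyl group is the one made of O6 and C7. C7 carries the cyclopropyl ring and the ester group, and the ester has a carbonyl group of its own, drawn alike on both sides. C2 ends up bonded to O6 and S4 to C7, so a ring closes.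

The product `COC(=O)[C@@:7]1(C2CC2)[O:6][CH:2]=[N:8][S:4]1` holds a five-membered ring. Around it run C7, S4, N8, C2 and O6. C7 then carries both S4 and O6, next to the cyclopropyl ring and the ester group, and it is drawn as a stereocentre with one fixed configuration. The formal charges on N8 and S4 are gone in the product as drawn.

Unless something else is named, an energy here is an electronic energy at B3LYP-D3(BJ)/def2-SVP in the gas phase and a barrier is counted from the complex of the two partners. Bond orders are Wiberg bond orders in the IAO basis. Along the path the bonds change in one stage.

Near the start of the stretch, how far apart stand C2 and O6, and S4 and C7? The point at 2% of the stretch of the path in which the bonds change has an electronic energy at B3LYP-D3(BJ)/def2-SVP in the gas phase of 3.6 kcal/mol above the complex of the two partners, with 2.41 Å for C2-O6 (bond order 0.05), 2.97 Å for S4-C7 (0.08).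

Where does the transition state lie? The transition state is reached at 35% of the stretch of the path in which the bonds change. And how far have the bond changes come there? Judged by how far the bond changes have come at the transition state, 31% on average (under 40% early, over 60% late), the transition state is early; the per cent of the stretch says where it lies on the way, which is another measure. How high is it? The calculation gives a 10.1 kcal/mol barrier at B3LYP-D3(BJ)/def2-SVP in the gas phase, in electronic energy, above the complex of the two partners. Beside it stands a 12.5 kcal/mol barrier at ωB97M-V/def2-TZVP//B3LYP-D3(BJ)/def2-SVP in the gas phase, in electronic energy, above the complex of the two partners.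

Back to C2-O6 and S4-C7 at the top of the climb. The point at 35% of the stretch of the path in which the bonds change has an electronic energy at B3LYP-D3(BJ)/def2-SVP in the gas phase of 10.1 kcal/mol above the complex of the two partners, with 1.90 Å for C2-O6 (bond order 0.35), 2.74 Å for S4-C7 (0.26). At 35% of that stretch the path is not yet at its end: the energy there lies 33.5 kcal/mol above the minimum at the product end of the path. The step as a whole has a -23.4 kcal/mol reaction energy at B3LYP-D3(BJ)/def2-SVP in the gas phase, in electronic energy, between the minima at the two ends of the path. On the same geometries the more reliable ωB97M-V/def2-TZVP puts this step's reaction energy about 7 kcal/mol lower than B3LYP-D3(BJ)/def2-SVP does, which would make it about -30 kcal/mol.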